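Which bonds have to change in `C([CH:5]=[CH2:8])Oc1c(CNc2ccc(S(Nc3sc4c(cccc4)n3)(=O)=O)cc2)ccc(Br)[c:6]1>>s1c(NS(=O)(=O)c2ccc(NCc3ccc(Br)[c:6]4[C@@H:5](COc34)[CH2:8])cc2)nc2c1cccc2`? C5-C6 has to form, and no bond has to break. C8-C5, a double bond on the left, falls to a single bond on the right. As drawn, the step is a closure of a five-membered ring by an aryl radical at an allyl group.

Now look at the neighbours. C6 is a ring carbon drawn with an open valence and no hydrogen. One of its ring neighbours carries the bromine, and the other carries the oxygen that holds the allyl group. That oxygen is tied through a methylene group to C5, which bears one hydrogen, and C8 is the terminal methylene group. In the product C5 belongs to the new ring, and C8 lies outside it, drawn as a radical carbon.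

So you have two questions. How close do C6 and C5 come at the saddle point, and what has happened to the double bond between C5 and C8 there? The calculation returns C5-C6 of length 2.35 Å at the saddle and C8-C5 at 1.34 Å in the transition state. Beside them stand C8-C5 at 1.32 Å at the start of the path and C8-C5 at 1.48 Å at the path's end. Then comes C5-C6 at 1.52 Å at the product end.

How high does the barrier lie? One convention for the energies: counting starts at the reactant-side minimum, with gas-phase electronic energy. The origin of energies and structures is the neural network potential OrbMol v2. The computation shows a 1.8 kcal/mol barrier. And the balance of the step? You are looking at a reaction energy of -35.7 kcal/mol, from one end of the path to the other. The path began from one initial conformer. The potential mimics ωB97M-V/def2-TZVPD.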